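Student: How do I work out what happens in this rearrangement, and how high its barrier is?

Let us put it as a proper problem. Given is the reaction `[H]/[N:6]=[CH:1]/C[C:2](N)([OH:3])[CH2:4]O>>N[C:2](C[CH:1]([NH2:6])[CH2:4]O)=[O:3]`. Wanted are the barrier and the reaction energy of this step. The convention for the answer is this: unless something else is named, an energy here is an electronic energy at B3LYP-D3/TZVP in the gas phase, and a barrier is counted from the reactant as the data set optimised it on its own. The RGD1 data set reports no path followed from this saddle point at a DFT level; it assigned the saddle point to this reaction with a trained classifier; the energies, at B3LYP-D3/TZVP, are the set's own, and the bond orders and charges are ours, at B3LYP-D3(BJ)/def2-SVP on the set's geometries. The data set lists this step in the opposite direction: the side told here as the reactant is the one that it lists as the product, and the barrier told here is counted from the data set's own energies of the saddle point and of that side.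

Now the solution, beginning with the drawn structures. The reactant `[H]/[N:6]=[CH:1]/C[C:2](N)([OH:3])[CH2:4]O` has an imine group at one end, made of C1 and N6. One methylene group separates C1 from the carbon C2. That carbon C2 bears four things: the methylene link, an amino group, the hydroxyl group made of O3 and H3, and the hydroxymethyl carbon C4. In the product `N[C:2](=[O:3])C[CH:1]([NH2:6])[CH2:4]O`, C2 is the carbon of an amide group, and C4 with its hydroxyl group sits on C1, which now carries an amino group.

Set the two drawings side by side and the list of changes can be read off. C4-C2 breaks. C1-C4 forms. O3-H3 breaks, and N6-H3 forms. C1-N6 drops to a single bond, and C2-O3 rises to a double bond. So a carbon group and a hydrogen atom both change their places, from the side of C2 to the side of the imine.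

What kind of transition state holds all this? Count the reacting atoms round: C4, C2, O3, H3, N6, C1, and back to C4. The reacting atoms form a ring of six atoms, so the four forming and breaking bonds can all be present in one picture at the saddle point.

The open questions are then these. How far has the hydrogen exchange come at the saddle point, and how far the carbon exchange? Where does the saddle point stand between the two sides? How high is it?

To speak of progress we need a measure: bond orders are Wiberg bond orders in the IAO basis and charges are IAO charges, at B3LYP-D3(BJ)/def2-SVP on the data set's geometries. For the hydrogen, the calculation gives a bond order of 0.10 for O3-H3 at the transition state and a bond order of 0.78 for N6-H3. On their shares: O3-H3 stands at 89% of its change in bond order, and N6-H3 stands at 85% of its change in bond order. For the carbon group, the calculation gives a bond order of 0.48 for C4-C2 and a bond order of 0.17 for C1-C4. On their shares: C4-C2 stands at 49% of its change in bond order, and C1-C4 stands at 18% of its change in bond order. How does the hydrogen exchange compare with the carbon exchange? At the transition state, O3-H3 is further along than C4-C2, and N6-H3 is further along than C1-C4 at the transition state.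

What do the distances look like? The saddle point shows C4-C2 at 2.07 Å and O3-H3 at 1.82 Å and C1-C4 at 2.51 Å and N6-H3 at 1.04 Å at the transition state.

With H3 at N6 and C4 between two carbons, where does the charge sit? The calculation finds O3 with a charge of -0.61 e, C4 with a charge of -0.22 e and C2 with a charge of 0.37 e. The two bonds that change their order show a bond order of 1.56 for C1-N6 and a bond order of 1.35 for C2-O3.

Where does the saddle point stand overall? The calculation finds that on average the four forming and breaking bonds stand at 60% of their change in bond order, and the saddle point is late.

Now the height. For the climb the calculation gives a barrier of 46.8 kcal/mol in electronic energy at B3LYP-D3/TZVP in the gas phase (above the reactant as the data set optimised it on its own). Between the two sides it gives a reaction energy of -28.1 kcal/mol in electronic energy at B3LYP-D3/TZVP in the gas phase (between the molecules of the two sides, each as the data set optimised it on its own). For the way back it gives a reverse barrier of 74.9 kcal/mol in electronic energy at B3LYP-D3/TZVP in the gas phase (above the product as the data set optimised it on its own).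

In short: a barrier of 46.8 kcal/mol in electronic energy at B3LYP-D3/TZVP in the gas phase (above the reactant as the data set optimised it on its own); a reaction energy of -28.1 kcal/mol in electronic energy at B3LYP-D3/TZVP in the gas phase (between the molecules of the two sides, each as the data set optimised it on its own).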